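We start with the bonds, and we read them off the step on the board: `c1ccc(O[C@H:1]2[N:4]=[CH:5][CH2:2]2)cc1>>c1ccc(O/[CH:1]=[N:4]\[CH:5]=[CH2:2])cc1`. C2-C1 is the one bond that breaks. N4-C1 rises to a double bond, C2-C5 rises to a double bond, and C5-N4 drops to a single bond. The reactant carries a ring of four atoms, C1, N4, C5 and C2, with the phenoxy group on C1. In the product those four atoms stand in an open chain, in the order C1, N4, C5, C2, and the phenoxy group is still on C1.

The step drawn here, read from left to right, is a four-electron ring opening of a 1-azetine.

Let us write the open questions beside it. How high is the saddle point above the reactant? What energy separates the open chain from the ring? And how far do these two numbers differ from one level to another?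

The saddle point and the minima on both sides are optimised at B3LYP-D3(BJ)/def2-SVP, and every other level on our list is a single point on those geometries. Unless something else is named, an energy here is an electronic energy at B3LYP-D3(BJ)/def2-SVP in the gas phase, and a barrier is counted from the reactant at its lowest located minimum.

We begin with the geometry's own level, where the calculation finds a barrier in electronic energy above the reactant at its lowest located minimum at B3LYP-D3(BJ)/def2-SVP in the gas phase that comes to 38.8 kcal/mol. For the ring opening we write down a reaction energy of -10.9 kcal/mol in electronic energy between the separate, relaxed molecules of the two sides at B3LYP-D3(BJ)/def2-SVP in the gas phase.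

Now the basis sets, one after another. The next single point yields a barrier in electronic energy above the reactant at its lowest located minimum at B3LYP-D3(BJ)/6-31G(d)//B3LYP-D3(BJ)/def2-SVP in the gas phase that comes to 39.1 kcal/mol. For the ring opening we note a reaction energy of -9.8 kcal/mol in electronic energy between the separate, relaxed molecules of the two sides at B3LYP-D3(BJ)/6-31G(d)//B3LYP-D3(BJ)/def2-SVP in the gas phase. Going from B3LYP-D3(BJ)/def2-SVP to B3LYP-D3(BJ)/6-31G(d)//B3LYP-D3(BJ)/def2-SVP, in electronic energy in the gas phase, moves the barrier, counted from the reactant at its lowest located minimum, by 0.3 kcal/mol, which counts as about the same.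

Then comes another basis set. Here the saddle point carries a barrier in electronic energy above the reactant at its lowest located minimum at B3LYP-D3(BJ)/def2-TZVP//B3LYP-D3(BJ)/def2-SVP in the gas phase that comes to 37.5 kcal/mol. The ring opening now stands at a reaction energy of -12.3 kcal/mol in electronic energy between the separate, relaxed molecules of the two sides at B3LYP-D3(BJ)/def2-TZVP//B3LYP-D3(BJ)/def2-SVP in the gas phase. Going from B3LYP-D3(BJ)/def2-SVP to B3LYP-D3(BJ)/def2-TZVP//B3LYP-D3(BJ)/def2-SVP, in electronic energy in the gas phase, lowers the barrier, counted from the reactant at its lowest located minimum, by 1.2 kcal/mol.

Another functional goes on the board. The single point on our saddle point and minima yields a barrier in electronic energy above the reactant at its lowest located minimum at M06-2X/6-31G(d)//B3LYP-D3(BJ)/def2-SVP in the gas phase that comes to 43.8 kcal/mol. Beside it we write a reaction energy of -5.4 kcal/mol in electronic energy between the separate, relaxed molecules of the two sides at M06-2X/6-31G(d)//B3LYP-D3(BJ)/def2-SVP in the gas phase. Going from B3LYP-D3(BJ)/def2-SVP to M06-2X/6-31G(d)//B3LYP-D3(BJ)/def2-SVP, in electronic energy in the gas phase, raises the barrier, counted from the reactant at its lowest located minimum, by 5.0 kcal/mol.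

A third functional completes the list, in two basis sets. The calculation now has a barrier in electronic energy above the reactant at its lowest located minimum at ωB97X-D/def2-SVP//B3LYP-D3(BJ)/def2-SVP in the gas phase that comes to 44.0 kcal/mol. For the ring opening we note a reaction energy of -5.2 kcal/mol in electronic energy between the separate, relaxed molecules of the two sides at ωB97X-D/def2-SVP//B3LYP-D3(BJ)/def2-SVP in the gas phase. Going from B3LYP-D3(BJ)/def2-SVP to ωB97X-D/def2-SVP//B3LYP-D3(BJ)/def2-SVP, in electronic energy in the gas phase, raises the barrier, counted from the reactant at its lowest located minimum, by 5.3 kcal/mol.

One single point remains on the list. It yields a barrier in electronic energy above the reactant at its lowest located minimum at ωB97X-D/def2-TZVP//B3LYP-D3(BJ)/def2-SVP in the gas phase that comes to 43.2 kcal/mol. The ring opening stands at a reaction energy of -6.1 kcal/mol in electronic energy between the separate, relaxed molecules of the two sides at ωB97X-D/def2-TZVP//B3LYP-D3(BJ)/def2-SVP in the gas phase. Going from B3LYP-D3(BJ)/def2-SVP to ωB97X-D/def2-TZVP//B3LYP-D3(BJ)/def2-SVP, in electronic energy in the gas phase, raises the barrier, counted from the reactant at its lowest located minimum, by 4.4 kcal/mol.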